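Start with what sits on the reacting atoms in `N#[C:8][O:1][C:3](O)=[CH2:5]>>N#[C:8][CH2:5][C:3](O)=[O:1]`: C3 bears a hydroxyl group and O1 and stands in a double bond to C5, a methylene end with two hydrogens, and O1 links C3 to C8, the carbon of the cyano group. This step is classed by the bonds that change in it: a carbon-carbon bond forms, a carbon-oxygen bond breaks, a carbon-oxygen single bond becomes a double bond and a carbon-carbon double bond becomes a single bond; the other members are steps that start from one molecule, taken from a public data set and computed anew, that share this pattern. Of a structure only the changing bonds, and which of them have an atom in common, decide on membership; 10 non-hydrogen atoms is the largest member's size. Read whole, the reactant is the enol form of acetic acid with a cyano group on one oxygen, a cyanate of that enol. C8 has a triple bond to the nitrogen and a single bond to O1. Both structures are neutral as drawn, and they are isomers, one molecule on each side. Four atoms take part: C3, O1, C8 and C5. O1-C8 breaks and C5-C8 forms, so the cyano group ends up on carbon. C3-O1 rises to a double bond and C3-C5 drops to a single bond. At the saddle point these reacting atoms form a ring of four atoms. The product is cyanoacetic acid: C5 is now a methylene between C3 and C8, and C3 is a carboxylic acid carbon, with its hydroxyl group and a double bond to O1. The geometries come from B3LYP-D3(BJ)/def2-SVP; the barriers, electronic energies in the gas phase, count from the minimum at the reactant end of the path. -0.4 kcal/mol: by so much this step's barrier moves from B3LYP-D3(BJ)/def2-SVP, 49.3 kcal/mol, to ωB97M-V/def2-TZVP, 48.9 kcal/mol. Of its class 82 steps are computed alike: for them that move has a median of +1.4 kcal/mol, and eight of ten lie between -0.2 kcal/mol and +2.8 kcal/mol: this step lies under the lower end of that span. A median move of +1.4 kcal/mol is less than the scatter around it: the allowance counts for more than the median; what carries over to a next step computed alike is the barrier at B3LYP-D3(BJ)/def2-SVP plus the class's median, with an allowance of 1.6 kcal/mol, as an estimate of the barrier at ωB97M-V/def2-TZVP: it held in eight of ten or more of these steps. Left as it stands, this step's 49.3 kcal/mol at B3LYP-D3(BJ)/def2-SVP lies 0.4 kcal/mol from its barrier at ωB97M-V/def2-TZVP; the class's median added gives a sum of 50.7 kcal/mol, 1.8 kcal/mol away: outside the allowance; here the barrier at B3LYP-D3(BJ)/def2-SVP taken as it is lies nearer than the sum. This step belongs to the 82 steps counted.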